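The bonds that change can be read off `O=[C:9]1[CH2:5][C@@:4](c2ccccc2)(c2ccoc2)[O:3]1>>O=[C:9]=[CH2:5].c1ccc([C:4](c2ccoc2)=[O:3])cc1`: C5-C4 and O3-C9 break, and C5-C9 and C4-O3 each rise to a double bond. No bond forms between atoms that were unconnected in the reactant. The reactant, `O=C1C[C@@](c2ccccc2)(c2ccoc2)O1`, is a beta-lactone, a four-membered cyclic ester. The products are the ketene `C=C=O` and the ketone `O=C(c1ccccc1)c1ccoc1`. The step drawn here, read from left to right, is a [2+2] cycloreversion of a beta-lactone to a ketene and a carbonyl compound.

The ring of the reactant runs from the carbonyl carbon C9 through the methylene carbon C5 to the quaternary carbon C4, and then through the ring oxygen O3 back to C9. The two bonds that break share no atom: C5-C4 joins the methylene carbon to the quaternary carbon, and O3-C9 joins the ring oxygen to the carbonyl carbon. The other two ring bonds, C5-C9 and C4-O3, also share no atom. Cutting the ring at the two breaking bonds leaves two pieces of two ring atoms each, C5 with C9 and C4 with O3. C9 bears a carbonyl oxygen outside the ring, and this oxygen stays on C9 in the ketene, where C9 has double bonds to both that oxygen and C5. C5 carries two hydrogens and no other group; it keeps both and becomes the methylene end of the ketene. All the substituents of the ring stand on C4: a phenyl group and a furan ring, the furan joined through a ring carbon one atom removed from its oxygen. As drawn, C4 is a stereocentre with four different neighbours: the phenyl group, the furan ring, C5 and O3. In the ketone, C4 is bonded to three atoms: a phenyl carbon, a furan carbon and O3, which is now the carbonyl oxygen. The phenyl and furan rings thus stand next to the reacting atoms, and none of their own bonds appears among those that change.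

Energies are electronic, at B3LYP-D3(BJ)/def2-SVP in the gas phase, counted from the minimum at the reactant end of the path; how far a bond has come means the share made of its change in Wiberg bond order between the path's two ends. 40.9 kcal/mol up to the saddle point, +17.7 kcal/mol from end to end of the path. At the saddle point C5-C4 measures 2.42 Å (bond order 0.31) and O3-C9 measures 1.51 Å (bond order 0.73). On the mean the two breaking bonds have come 49% of their way at the saddle point; the 143 steps of its class computed alike show a median of 62%, eight of ten between 55% and 68%: this step lies under the lower end of that span. Cut in two at their median reaction energy, +25.4 kcal/mol, these steps part so: the less uphill half has its saddle points at a median of 57%, the other half at 65%: in this class the bonds have come less far at the saddle points of the less uphill steps; this step is of the less uphill half. Its class beside two others computed alike, in the order of their median reaction energies; each gives that median and the median of how far the bonds have come at the saddle points: a 1,3-dipolar cycloaddition of an azomethine imine to an alkene, 120 steps: -37.5 kcal/mol, 31%; a 1,3-dipolar cycloaddition of a sulfine (a thiocarbonyl oxide) to an alkene, 299 steps: -30.6 kcal/mol, 37%; this step's class, 143 steps: +25.4 kcal/mol, 62%. In this step's class the bonds have come within 7 points of the class's median in eight of ten or more of the steps: so much to allow for on a next step of the class; less far the less uphill that next step is. This step's barrier is better taken from ωB97M-V/def2-TZVP, which on the same geometries gives 50.1 kcal/mol. At ωB97M-V/def2-TZVP the median reaction energy for the 1,3-dipolar cycloaddition of a sulfine to an alkene would be about -27 kcal/mol in place of -30.6 kcal/mol.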